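What can be trusted before any energy is named? Only the drawing, so the drawing comes first: `FC(F)[C:8]1=[C:7](Cl)[CH2:6][N:2]=[N:3][CH2:5]1>>FC(F)[C:8]([C:7](Cl)=[CH2:6])=[CH2:5].[N:2]#[N:3]`. The ring has six atoms. A difluoromethyl group sits on C8 and a chlorine atom on C7, and these two carbons share the ring's carbon-carbon double bond. C7 is joined to the methylene carbon C6, and C8 to the methylene carbon C5. Each methylene carbon carries one nitrogen of the nitrogen-nitrogen double bond, C6 on N2 and C5 on N3.

What has to change? C6-N2 breaks and C5-N3 breaks. C6-C7 rises to a double bond, C8-C5 rises to a double bond, and C7-C8 drops to a single bond. N3-N2 rises to a triple bond.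

The step drawn here, read from left to right, is a retro-Diels-Alder loss of dinitrogen from a 3,6-dihydropyridazine to a diene.

How high is the barrier of this step? And is that one number or several? Does it move with the kind of energy, with the method applied to the same geometries, or with the surroundings?

Any height needs its terms named: barriers are counted from the reactant at its lowest located minimum; unless something else is named they are given in electronic energy, in the gas phase, at ωB97M-V/def2-TZVP//B3LYP-D3(BJ)/def2-SVP. On those terms, the calculation finds a barrier of 13.7 kcal/mol in electronic energy above the reactant at its lowest located minimum at ωB97M-V/def2-TZVP//B3LYP-D3(BJ)/def2-SVP in the gas phase.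

That figure treats the nuclei as motionless. What happens once zero-point energy enters? The step then has a barrier of 11.8 kcal/mol in electronic energy with zero-point energy above the reactant at its lowest located minimum at ωB97M-V/def2-TZVP//B3LYP-D3(BJ)/def2-SVP in the gas phase.

The enthalpy of activation is the difference in enthalpy between the saddle point and the reactant, with the vibrational, rotational and translational energy at the chosen temperature included. This step has a barrier of 11.9 kcal/mol in enthalpy above the reactant at its lowest located minimum at ωB97M-V/def2-TZVP//B3LYP-D3(BJ)/def2-SVP in the gas phase.

Free energy is the next kind to ask about. What remains of the climb there? The step carries a barrier of 11.7 kcal/mol in free energy (harmonic, 1 atm) above the reactant at its lowest located minimum at ωB97M-V/def2-TZVP//B3LYP-D3(BJ)/def2-SVP in the gas phase.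

Does the treatment of the low modes move that figure? The saddle point now stands at a barrier of 11.8 kcal/mol in free energy (low modes after Grimme, 1 atm) above the reactant at its lowest located minimum at ωB97M-V/def2-TZVP//B3LYP-D3(BJ)/def2-SVP in the gas phase.

And the standard state? The two remaining figures are a barrier of 11.7 kcal/mol in free energy (harmonic, 1 M) above the reactant at its lowest located minimum at ωB97M-V/def2-TZVP//B3LYP-D3(BJ)/def2-SVP in the gas phase and a barrier of 11.8 kcal/mol in free energy (low modes after Grimme, 1 M) above the reactant at its lowest located minimum at ωB97M-V/def2-TZVP//B3LYP-D3(BJ)/def2-SVP in the gas phase.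

Now a harder test: keep the geometries and change the method. What does each method make of the same saddle point? Side by side, the barrier in electronic energy above the reactant at its lowest located minimum in the gas phase, always with the saddle point and the minima on both sides as optimised at B3LYP-D3(BJ)/def2-SVP, comes to 11.2 kcal/mol at B3LYP-D3(BJ)/def2-SVP, 10.8 kcal/mol at B3LYP/6-31G(d), 14.8 kcal/mol at ωB97X-D/6-311+G(d,p), 17.1 kcal/mol at ωB97X-D/def2-SVP and 13.7 kcal/mol at ωB97M-V/def2-TZVP.

How far does each stand from the method that supplied the geometries? Set against B3LYP-D3(BJ)/def2-SVP, B3LYP/6-31G(d)//B3LYP-D3(BJ)/def2-SVP moves the barrier, counted from the reactant at its lowest located minimum, by 0.4 kcal/mol, which counts as about the same, both in electronic energy in the gas phase. Next, set against B3LYP-D3(BJ)/def2-SVP, ωB97X-D/6-311+G(d,p)//B3LYP-D3(BJ)/def2-SVP raises the barrier, counted from the reactant at its lowest located minimum, by 3.6 kcal/mol, both in electronic energy in the gas phase. Then, set against B3LYP-D3(BJ)/def2-SVP, ωB97X-D/def2-SVP//B3LYP-D3(BJ)/def2-SVP raises the barrier, counted from the reactant at its lowest located minimum, by 5.9 kcal/mol, both in electronic energy in the gas phase.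

What remains to ask is what the surroundings do to the barrier. Going from the gas phase to a conductor-like polarizable continuum model of acetonitrile at B3LYP-D3(BJ)/def2-SVP, in electronic energy, raises the barrier, counted from the reactant at its lowest located minimum, by 1.5 kcal/mol; going from the gas phase to the SMD (solvation model based on density) continuum model of acetonitrile at B3LYP-D3(BJ)/def2-SVP, in electronic energy, raises the barrier, counted from the reactant at its lowest located minimum, by 2.4 kcal/mol. The other solvent comes next: going from the gas phase to a conductor-like polarizable continuum model of toluene at B3LYP-D3(BJ)/def2-SVP, in electronic energy, moves the barrier, counted from the reactant at its lowest located minimum, by 0.9 kcal/mol, which counts as about the same; going from the gas phase to the SMD (solvation model based on density) continuum model of toluene at B3LYP-D3(BJ)/def2-SVP, in electronic energy, raises the barrier, counted from the reactant at its lowest located minimum, by 1.5 kcal/mol.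

Where does the step lead? The ring is gone, and in its place stand the diene `C=C(Cl)C(=C)C(F)F` and dinitrogen `N#N`. The step closes with a -35.7 kcal/mol reaction energy in electronic energy between the minima at the two ends of the path at ωB97M-V/def2-TZVP//B3LYP-D3(BJ)/def2-SVP in the gas phase and a -30.7 kcal/mol reaction energy in electronic energy between the minima at the two ends of the path at B3LYP-D3(BJ)/def2-SVP in the gas phase.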